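`COC(=O)[C:1]1=[C:9](C)[CH2:4][S@:7](=O)[O:3][CH2:8]1`

A: How does this ring lose its sulfur dioxide, and what does that cost?

B: Let us take it slowly, and begin with the ring of six atoms in which the bonds change. Walk round it: C1, C9, C4, S7, O3, C8, and back to C1. C1 and C9 share the one carbon-carbon double bond of the ring. C1 carries the ester group and C9 a methyl group. C4 and C8 are both methylene carbons: C4 is joined to the sulfur S7, and C8 to the ring oxygen O3. S7 also holds a second oxygen outside the ring, drawn double-bonded. Now write the step down: `COC(=O)[C:1]1=[C:9](C)[CH2:4][S@:7](=O)[O:3][CH2:8]1>>COC(=O)[C:1]([C:9](C)=[CH2:4])=[CH2:8].O=[S:7]=[O:3]`. The step drawn here, read from left to right, is a retro-hetero-Diels-Alder loss of sulfur dioxide from a sultine to a diene.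

Compare the two sides of that arrow, atom by atom. Two bonds break, C4-S7 and C8-O3. Going round the ring, these two flank O3-S7 on one side, and the four-carbon chain C4, C9, C1, C8 lies on the other. C4-C9 rises to a double bond. C1-C8 rises to a double bond. C9-C1 drops to a single bond. O3-S7 rises to a double bond. So C4 and C8 become the two methylene ends of the diene, with the ester group still on C1 and the methyl group still on C9, and S7 leaves with both of its oxygens as sulfur dioxide.

That is all the drawing gives. Now to the calculation, and two conventions for its numbers. Energies are given in electronic energy at B3LYP-D3(BJ)/def2-SVP in the gas phase and a barrier is counted from the minimum at the reactant end of the path, unless something else is named. This step's numbers are for its exo transition state, which lies above the endo one. Bond orders are Wiberg bond orders in the IAO basis and charges are IAO charges. Along the path the bonds change in one stage.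

Now watch C4-S7 and C8-O3: at 26% of the stretch of the path in which the bonds change, the electronic energy at B3LYP-D3(BJ)/def2-SVP in the gas phase is 14.2 kcal/mol above the minimum at the reactant end of the path, with C4-S7 at 2.25 Å (bond order 0.54), C8-O3 at 1.71 Å (0.69).

Where does the transition state lie? The transition state is reached at 44% of the stretch of the path in which the bonds change. How far have the two breaking bonds changed there? The two breaking bonds have made 58% of their change in bond order at the transition state, on average: by that measure (under 40% early, over 60% late) it is central; where it lies on the way, in per cent of the stretch, is another measure. How high does the transition state stand? The calculation gives an 18.9 kcal/mol barrier above the minimum at the reactant end of the path, in electronic energy at B3LYP-D3(BJ)/def2-SVP in the gas phase. Beside that figure stands a 24.1 kcal/mol barrier above the minimum at the reactant end of the path, in electronic energy at ωB97M-V/def2-TZVP//B3LYP-D3(BJ)/def2-SVP in the gas phase.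

Keep C4-S7 and C8-O3 in view on the other side of the transition state: at 73% of the stretch of the path in which the bonds change, the electronic energy at B3LYP-D3(BJ)/def2-SVP in the gas phase is 14.7 kcal/mol above the minimum at the reactant end of the path, with C4-S7 at 2.60 Å (bond order 0.17), C8-O3 at 2.37 Å (0.11). The path goes on beyond the point at 73% of that stretch: the energy there is still 6.8 kcal/mol above the minimum at the product end of the path. For the step, the calculation finds a reaction energy of 7.9 kcal/mol between the minima at the two ends of the path, in electronic energy at B3LYP-D3(BJ)/def2-SVP in the gas phase.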